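Let us take this case together, and begin with what the forecaster could see and what it could not. It had the two drawn structures, the list of bonds that change, the level of theory and the medium. It had no number from the calculation.

Here is the step itself: `C/[C:7](=[N:3]\O)[N:9](O)[CH3:6]>>C/[C:7]([N:3](O)[CH3:6])=[N:9]/O`. Read it with me. In the reactant the methyl carbon C6 is bonded to N9, the nitrogen that also bears a hydroxyl group and is singly bonded to C7. N3 is the oxime nitrogen, doubly bonded to C7. In the product the methyl group sits on N3. What has to change between the two pictures? C6-N3 forms and C6-N9 breaks. N9-C7 rises to a double bond, and C7-N3 drops to a single bond. The reacting atoms C6, N3, C7 and N9 make a ring of four at the transition state.

Now, how did the forecaster reason from that? The forecaster reasoned that the two sides have the same constitution with the roles of the two nitrogens exchanged. It therefore expected a symmetric, central transition state, and it expected the methyl carbon to bridge both nitrogens at equal distance. The forecaster pictured a four-centre arrangement in which the carbon would touch both nitrogens with essentially one lobe. It reasoned that the two nitrogens are kept apart by the central carbon, so the methyl carbon should hover at a stretched distance from each. On the energy, the forecaster thought that the hydroxyl groups would do little to assist. It thought that the nitrogen lone pair and the oxime double bond could spread some charge from a partly cationic methyl group, and it expected this to keep the climb below that of a bare hydrocarbon shift. The forecaster concluded that the climb should nevertheless be a high one.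

So what does the calculation give? Take the geometry of the saddle point before anything else. The calculation gives 2.17 Å for C6-N3 and 2.15 Å for C6-N9 at the transition state. For the bonding we need a definition: by bond order is meant the Wiberg bond order in the IAO basis, by charge the IAO charge, at B3LYP-D3(BJ)/def2-SVP on the data set's geometries. With that in hand, the calculation gives C6-N3 with a bond order of 0.42 at the transition state and C6-N9 with a bond order of 0.41. The two bonds of the frame come out as N9-C7 with a bond order of 1.44 and C7-N3 with a bond order of 1.42. On how far the two methyl bonds stand: on average the two forming and breaking bonds stand at 50% of their change in bond order.

How high is the saddle point? A convention is needed before any energy: unless something else is named, an energy here is an electronic energy at B3LYP-D3/TZVP in the gas phase, and a barrier is counted from the reactant as the data set optimised it on its own. Bond orders and charges are ours, at B3LYP-D3(BJ)/def2-SVP on the geometries of the RGD1 data set; the energies are that set's own, at B3LYP-D3/TZVP; the set assigned the saddle point to this reaction with a trained classifier, and it reports no path followed from it at a DFT level. The calculation gives a barrier of 64.6 kcal/mol in electronic energy at B3LYP-D3/TZVP in the gas phase (above the reactant as the data set optimised it on its own). Between the two sides it gives a 0.0 kcal/mol reaction energy in electronic energy at B3LYP-D3/TZVP in the gas phase (between the molecules of the two sides, each as the data set optimised it on its own). For the way back it gives a reverse barrier in electronic energy at B3LYP-D3/TZVP in the gas phase (above the product as the data set optimised it on its own) that comes to 64.6 kcal/mol.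

Now you can go through the items one by one. On the position of the saddle point: the blind forecast that the transition state would be central holds: the saddle point is central. On the forming bond: the blind forecast of 2.10 Å for C6-N3 at the transition state is 0.07 Å shorter than the calculated value and counts as a hit. On the breaking bond: the forecast of 2.10 Å for C6-N9 is 0.05 Å shorter than the calculated value and counts as a hit. On the height of the climb: the blind forecast of 48.0 kcal/mol for the barrier in electronic energy at B3LYP-D3/TZVP in the gas phase (above the reactant as the data set optimised it on its own) lies 16.6 kcal/mol under the calculated value.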